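`C/[C:7](c1ccc([N+](=O)[O-])cc1)=[S+:9]\[O-:8].FC(F)(F)[C:5]#[CH:3]`

Look at the two molecules on the left of the arrow. In the sulfine, C7 carries a methyl group and a phenyl ring with a nitro group at its para position. C7 is double-bonded to S9, which bears a formal positive charge, and S9 holds O8, which bears a formal negative charge. In the alkyne, C5 carries the trifluoromethyl group and C3 carries a hydrogen. Here is the step as drawn: `C/[C:7](c1ccc([N+](=O)[O-])cc1)=[S+:9]\[O-:8].FC(F)(F)[C:5]#[CH:3]>>C[C@@:7]1(c2ccc([N+](=O)[O-])cc2)[S:9][O:8][C:5](C(F)(F)F)=[CH:3]1`. The step drawn here, read from left to right, is a 1,3-dipolar cycloaddition of a sulfine (a thiocarbonyl oxide) to an alkyne.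

What has to happen? Two bonds form, C7-C3 and O8-C5. Which end of the alkyne goes where? As drawn, C7 bonds to C3, the carbon with the hydrogen, and O8 bonds to C5, the carbon with the trifluoromethyl group. C7, S9, O8, C5 and C3 then make up a ring of five atoms. C7-S9 drops to a single bond, and C3-C5, a triple bond on the left, is a double bond in the product.

Now to the climb. How high is the barrier? And when you quote that barrier, from where do you count it, and with which method? These are separate questions, so take them one by one.

To fix our terms, what follows is electronic energy at ωB97M-V/def2-TZVP on geometries from B3LYP-D3(BJ)/def2-SVP in the gas phase wherever nothing else is named, with each barrier counted from the separated molecules. For this saddle point, the calculation finds a 20.0 kcal/mol barrier in electronic energy above the separated molecules at ωB97M-V/def2-TZVP//B3LYP-D3(BJ)/def2-SVP in the gas phase.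

Can you start the count anywhere else? You can start at the complex of the two molecules, and there you meet a 23.4 kcal/mol barrier in electronic energy above the complex of the two partners at ωB97M-V/def2-TZVP//B3LYP-D3(BJ)/def2-SVP in the gas phase. How far apart do the two zeros lie? Counted from the complex of the two partners the barrier in electronic energy at B3LYP-D3(BJ)/def2-SVP in the gas phase is 5.6 kcal/mol higher than counted from the separated molecules. Keep basis-set superposition in mind: with a double-zeta basis, partners that sit close use each other's basis functions, so the complex and the saddle point both come out a few kcal/mol too low relative to the separated molecules.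

Now leave the geometries alone and change the method. What does each one give? With the saddle point and the minima on both sides kept as optimised at B3LYP-D3(BJ)/def2-SVP, the barrier in electronic energy above the separated molecules in the gas phase comes to 11.3 kcal/mol at B3LYP-D3(BJ)/def2-SVP, 15.4 kcal/mol at M06-2X/6-311+G(d,p), 13.3 kcal/mol at M06-2X/6-31G(d), 20.9 kcal/mol at M06-2X/def2-TZVP and 20.0 kcal/mol at ωB97M-V/def2-TZVP.

How far does each move away from the level of the geometries? Take the shifts one at a time. Going from B3LYP-D3(BJ)/def2-SVP to M06-2X/6-31G(d)//B3LYP-D3(BJ)/def2-SVP, in electronic energy in the gas phase, raises the barrier, counted from the separated molecules, by 2.0 kcal/mol. Next in the row, going from B3LYP-D3(BJ)/def2-SVP to M06-2X/6-311+G(d,p)//B3LYP-D3(BJ)/def2-SVP, in electronic energy in the gas phase, raises the barrier, counted from the separated molecules, by 4.1 kcal/mol. And for the third, going from B3LYP-D3(BJ)/def2-SVP to M06-2X/def2-TZVP//B3LYP-D3(BJ)/def2-SVP, in electronic energy in the gas phase, raises the barrier, counted from the separated molecules, by 9.6 kcal/mol.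

Where does the step lead, once the ring is closed? The step has a reaction energy of -48.7 kcal/mol in electronic energy between the minima at the two ends of the path at ωB97M-V/def2-TZVP//B3LYP-D3(BJ)/def2-SVP in the gas phase. It also has a reaction energy of -55.0 kcal/mol in electronic energy between the minima at the two ends of the path at B3LYP-D3(BJ)/def2-SVP in the gas phase.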